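Start with what sits on the carbons that will react. In `[CH:5]#[N+:2][CH2-:9]` there are three heavy atoms in a row. C5 at one end carries a single hydrogen and is triple-bonded to N2, which bears the formal positive charge. C9 at the other end is a methylene carbon with the formal negative charge. Nothing else hangs on this partner. The other partner, `Fc1ccccc1[C:8]#[CH:1]`, is a terminal alkyne. C1 at the open end carries one hydrogen, and C8 holds the benzene ring, which has a fluorine on the ring position next to the point of attachment.

Joining the two ends of the three-atom partner to the two alkyne carbons closes a ring, and there are two ways to line them up. Path 2 is drawn `[CH:5]#[N+:2][CH2-:9].Fc1ccccc1[C:8]#[CH:1]>>Fc1ccccc1[C:8]1=[CH:1][CH2:9][N:2]=[CH:5]1`. Here C5-C8 forms and C9-C1 forms, in the same step. Path 1 is drawn `[CH:5]#[N+:2][CH2-:9].Fc1ccccc1[C:8]#[CH:1]>>Fc1ccccc1[C:8]1=[CH:1][CH:5]=[N:2][CH2:9]1`. Here C5-C1 forms and C9-C8 forms, also in one step. Both products are five-membered rings carrying the fluorophenyl group, and in both, the old triple bonds C1-C8 and N2-C5 are drawn double. As someone who would have to make and tell apart these two rings, I look at where the methylene carbon ends up: in `Fc1ccccc1[C:8]1=[CH:1][CH2:9][N:2]=[CH:5]1` it lies between N2 and C1, and in `Fc1ccccc1[C:8]1=[CH:1][CH:5]=[N:2][CH2:9]1` it lies between N2 and C8.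

The forecaster reasoned that the negatively charged end C9 would be the stronger nucleophile of the three-atom partner, which is probably mistaken, since in a simple nitrile ylide like this one the more nucleophilic end is usually the nitrile carbon, C5. The forecaster thought that C1 would be the more electrophilic alkyne carbon, since the ring could take up negative charge building at C8. It reasoned that this would pair C9 with C1 and C5 with C8, the line-up of path 2. The forecaster argued that path 1 would push the methylene carbon up against the carbon carrying the ring, while path 2 would send it to the open end. The forecaster expected that path 2 would have the lower barrier.

Now the barriers. Energies are given in electronic energy at ωB97M-V/def2-TZVP//B3LYP-D3(BJ)/def2-SVP in the gas phase, unless something else is named, and a barrier is counted from the separated molecules. The blind forecast that path 2 would have the lower barrier does not hold: the barrier in electronic energy above the separated molecules at ωB97M-V/def2-TZVP//B3LYP-D3(BJ)/def2-SVP in the gas phase on path 1, 7.9 kcal/mol, and that on path 2, 8.3 kcal/mol, are about the same.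

Set as a single gap, the barrier in electronic energy above the separated molecules at ωB97M-V/def2-TZVP//B3LYP-D3(BJ)/def2-SVP in the gas phase of path 2 and that of path 1 lie 0.4 kcal/mol apart, which counts as about the same. Path 1 and path 2 lie too close to name a winner.

What do the two transition states look like? The bond orders are of Wiberg's kind, in the IAO basis and the charges are IAO charges, at B3LYP-D3(BJ)/def2-SVP. The transition state is early in both paths. The two paths are about the same in the mean share of their change in bond order that the two forming bonds have made, the charge on C5, the charge on C9 and the synchronicity, all at the transition state.

What remains to compare is the pair of carbons that came from the alkyne. Keep in mind that C1 is the end with the hydrogen and C8 the end with the fluorophenyl ring. On path 1, C1 is meeting C5 and C8 is meeting C9. Path 1 shows a charge of -0.20 e on C1 at the transition state of path 1 and a charge of -0.08 e on C8. On path 2 the partners are swapped, with C1 meeting C9 and C8 meeting C5. Path 2 shows a charge of -0.24 e on C1 at the transition state of path 2 and a charge of -0.04 e on C8.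

Then the products, the two rings drawn at the start. The reaction energy in electronic energy between the separate, relaxed molecules of the two sides at ωB97M-V/def2-TZVP//B3LYP-D3(BJ)/def2-SVP in the gas phase on path 1, -96.7 kcal/mol, is lower than that on path 2, -95.6 kcal/mol.

Last comes a second pair of barrier figures. The barrier in electronic energy above the separated molecules at B3LYP-D3(BJ)/def2-SVP in the gas phase on path 2, 5.8 kcal/mol, is higher than that on path 1, 4.7 kcal/mol.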